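In `FC(F)(F)[C:6]([CH:2]=[CH2:3])=[CH2:1].Brc1ccc(C[CH:4]=[O:5])cc1>>FC(F)(F)[C:6]1=[CH:2][CH2:3][O:5][C@H:4](Cc2ccc(Br)cc2)[CH2:1]1`, a trifluoromethyl group sits on C6, the carbon that carries the methylene end C1 by a double bond, and C6 is joined to C2, whose double bond runs to the methylene end C3. In the other molecule, an aldehyde, C4 carries O5 by a double bond and also bears a benzyl group with bromine on its ring. On the right of the arrow, C1-C4 and C3-O5 are new bonds, and a ring of six atoms runs through C1, C6, C2, C3, O5 and C4. C6-C2 rises to a double bond. C1-C6, C2-C3 and C4-O5 each drop to a single bond.

As drawn, from left to right, this step is a hetero-Diels-Alder reaction of a diene with a heterodienophile.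

From these structures the forecaster reasoned that a carbonyl group would be a poor partner for a simple hydrocarbon diene in the absence of a catalyst. It expected the strong and polarized carbon-oxygen pi bond and the distortion of both partners to be costly in a thermal addition. The forecaster thought the trifluoromethyl group on C6 would pull electron density out of the diene and make it less willing to donate into the carbonyl. It expected a mediocre electronic match and a barrier raised above that of an unsubstituted diene. For the whole step the forecaster reasoned that two pi bonds would be traded for two sigma bonds and a new ring. It expected a new carbon-oxygen sigma bond to be less rewarding than the all-carbon case. The forecaster thought the trifluoromethyl group would slightly weaken the product alkene. It still expected the step to run downhill.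

Throughout, energies are given in electronic energy at ωB97M-V/def2-TZVP//B3LYP-D3(BJ)/def2-SVP in the gas phase and a barrier is counted from the separated molecules, unless something else is named. For the exo transition state, whose reacting atoms form a ring of six atoms, the calculation finds a 23.6 kcal/mol barrier above the separated molecules, in electronic energy at ωB97M-V/def2-TZVP//B3LYP-D3(BJ)/def2-SVP in the gas phase. The blind forecast of 30.0 kcal/mol for the barrier in electronic energy above the separated molecules at ωB97M-V/def2-TZVP//B3LYP-D3(BJ)/def2-SVP in the gas phase turned out 6.4 kcal/mol too high.

The vibrational terms enter next, with a 25.7 kcal/mol barrier above the separated molecules, in electronic energy with zero-point energy at ωB97M-V/def2-TZVP//B3LYP-D3(BJ)/def2-SVP in the gas phase. Then comes a 24.8 kcal/mol barrier above the separated molecules, in enthalpy at ωB97M-V/def2-TZVP//B3LYP-D3(BJ)/def2-SVP in the gas phase. The free energy brings a 38.9 kcal/mol barrier above the separated molecules, in free energy (harmonic, 1 atm) at ωB97M-V/def2-TZVP//B3LYP-D3(BJ)/def2-SVP in the gas phase. A separate treatment of the low modes yields a 40.4 kcal/mol barrier above the separated molecules, in free energy (low modes after Grimme, 1 atm) at ωB97M-V/def2-TZVP//B3LYP-D3(BJ)/def2-SVP in the gas phase.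

A free energy of dissolved molecules is referred to a standard state of fixed concentration, a mole of each species per litre. On that footing the harmonic treatment shows a 37.0 kcal/mol barrier above the separated molecules, in free energy (harmonic, 1 M) at ωB97M-V/def2-TZVP//B3LYP-D3(BJ)/def2-SVP in the gas phase. The low-mode treatment on the same footing shows a 38.5 kcal/mol barrier above the separated molecules, in free energy (low modes after Grimme, 1 M) at ωB97M-V/def2-TZVP//B3LYP-D3(BJ)/def2-SVP in the gas phase.

The step ends with a reaction energy that comes to -32.2 kcal/mol between the separate, relaxed molecules of the two sides, in electronic energy at ωB97M-V/def2-TZVP//B3LYP-D3(BJ)/def2-SVP in the gas phase. The blind forecast of -20.0 kcal/mol for the reaction energy in electronic energy between the separate, relaxed molecules of the two sides at ωB97M-V/def2-TZVP//B3LYP-D3(BJ)/def2-SVP in the gas phase turned out 12.2 kcal/mol too high. The path itself closes with a reaction energy that comes to -25.7 kcal/mol between the minima at the two ends of the path, in electronic energy at ωB97M-V/def2-TZVP//B3LYP-D3(BJ)/def2-SVP in the gas phase. Its two minima also carry a reaction energy that comes to -23.2 kcal/mol between the minima at the two ends of the path, in electronic energy at B3LYP-D3(BJ)/def2-SVP in the gas phase.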